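`CC(C)C[C:1]1=[CH:6][CH2:2][C:3](=[O:7])[CH2:8]1`

An isobutyl group sits on C1 in the reaction as drawn, `CC(C)C[C:1]1=[CH:6][CH2:2][C:3](=[O:7])[CH2:8]1>>CC(C)C[C:1]([CH:6]=[CH2:2])=[CH2:8].[C-:3]#[O+:7]`.

As drawn, from left to right, this step is a cheletropic loss of carbon monoxide from a cyclic ketone to a diene.

What does the reactant hold? Its ring has five atoms, C1, C6, C2, C3 and C8, and C3 is a carbonyl carbon with a double bond to O7. C1 and C6 share the ring's carbon-carbon double bond. C1 bears the isobutyl group and no hydrogen, and C6 bears one hydrogen. C2 and C8 are methylene carbons, one on each side of C3. C8 stands next to C1, the alkene carbon with the isobutyl group, and C2 stands next to C6, the alkene carbon with the hydrogen.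

Which bonds are lost? C2-C3 breaks, and C8-C3 breaks. These are the two ring bonds of the carbonyl carbon, and C3 leaves the carbon skeleton with O7 still attached.

What changes among the four carbons that stay, C8, C1, C6 and C2? C2-C6 rises to a double bond, and C1-C8 rises to a double bond. C6-C1 drops to a single bond. The new molecule is the open-chain diene `[CH2:2]=[CH:6][C:1](=[CH2:8])CC(C)C`, with a double bond at each end of its four-carbon unit: C2 and C8 are now terminal methylene carbons, and C1 and C6 are the inner carbons.

What becomes of C3 and O7? C3-O7 rises to a triple bond in `[C-:3]#[O+:7]`, carbon monoxide, drawn with a formal negative charge on C3 and a formal positive charge on O7.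

Both barriers count from the reactant at its lowest located minimum, at B3LYP-D3(BJ)/def2-SVP in the gas phase, with geometries and harmonic frequencies of that level; in this class one molecule passes through the saddle point. Vibrations keep half a quantum each even at absolute zero: the zero-point energy; its change on the way to the saddle point goes into the barrier. The barrier goes from 54.4 kcal/mol in electronic energy to 52.0 kcal/mol with zero-point energy: by -2.4 kcal/mol. 383 reactions counted for the class: a median correction of -2.5 kcal/mol, four in five between -2.8 kcal/mol and -2.3 kcal/mol. Among these reactions a correction of -2.5 kcal/mol brought the electronic barrier to the one with zero-point energy, within a margin of 0.3 kcal/mol, in at least four cases in five. For this reaction the median correction gives 51.9 kcal/mol, the computed barrier 52.0 kcal/mol: a gap of 0.1 kcal/mol, inside the margin.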